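Study note on one step, as drawn: `c1ccc2c([c:3](NC(c3ccc(cc3)-c3ccc(NC(c4ccc(cc4)[N+]([O-])=O)=O)cc3)=O)[cH:2][cH:6]c2S(=O)(=O)O)c1.[CH3:5]>>OS(C1=c2ccccc2=[C:3]([C@H:2]([CH3:5])[CH:6]1)NC(c1ccc(cc1)-c1ccc(NC(c2ccc([N+]([O-])=O)cc2)=O)cc1)=O)(=O)=O`.

On seeing these structures the forecaster reasoned that the unpaired electron would spread over C3, C6 and the fused benzene ring once C2 turned tetrahedral. The change drawn is an addition of a small carbon radical to a carbon of a six-membered aromatic ring. Reading the labels: C5 is the methyl carbon, C2 is a ring carbon bearing one hydrogen, C3 carries the amide nitrogen, and C6 is the ring neighbour on the other side of C2. C2-C5 forms, and in the product C2-C6 and C3-C2 each drop to a single bond.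

The forecaster argued that naphthalene would give up less on addition than benzene, so the barrier should sit below that of methyl adding to a simple benzene ring. A beta-type position was thought to be somewhat less favorable than an alpha position. The forecaster expected the amide nitrogen on C3 to stabilize spin density at that carbon. The sulfonic acid group should slightly improve the match with the mildly nucleophilic methyl radical. The amide next door was thought to add a small penalty, but the forecaster assumed that an approach from above the ring plane would keep it minor. The distant biphenyl and nitrobenzamide portion should matter very little. From these points the forecaster inferred a figure for the electronic barrier. The addition should be clearly exothermic, so the transition state should be early. It reasoned that an early transition state would carry a long C2-C5 contact.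

Energies now: the zero is the isolated molecules, in gas-phase electronic energy. Behind both energies and geometries stands OrbMol v2, a neural network potential.

For the step as a whole the calculation returns a -20.4 kcal/mol reaction energy between the separate, relaxed molecules of the two sides. The step itself carries a 7.4 kcal/mol barrier. The blind guess of 7.0 kcal/mol for the barrier was 0.4 kcal/mol too low. A single starting conformer underlies the barrier.

Ring bonds next: the two ring neighbours of the reacting carbon give C2-C6 of length 1.41 Å at the start of the path and C3-C2 at 1.37 Å at the reactant end. The drawn single bonds of the other side appear as C2-C6 at 1.49 Å at the product end and C3-C2 at 1.50 Å at the end of the path, beside C2-C5 measuring 1.54 Å at the end of the path. Then come C2-C6 at 1.43 Å at the transition state and C3-C2 at 1.39 Å at the saddle. For the new bond the computed structure has C2-C5 of length 2.22 Å at the transition state. The guess of 2.30 Å for C2-C5 was 0.08 Å too long. The potential imitates ωB97M-V/def2-TZVPD. To match DFT on steps of this kind, the energy of the separated reactants was raised by four tenths of a kcal/mol.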